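In `C=[N:2][CH2:5][NH:4][CH:1]=C>>[NH:4]=[CH2:5].C=[N:2][CH:1]=C`, C1-N2 forms. N4-C1 breaks, and C5-N2 breaks as well. The class of this step gathers steps that start from one molecule, drawn from a public data set and recomputed alike, in each of which, as here, a carbon-nitrogen bond forms, two carbon-nitrogen bonds break and a carbon-nitrogen single bond becomes a double bond. Of a structure only the changing bonds, and which of them have an atom in common, decide on membership; 10 non-hydrogen atoms is the largest member's size.

What is the starting molecule? The reactant `C=[CH:1][NH:4][CH2:5][N:2]=C` is an open chain of six non-hydrogen atoms, with no ring. The methylene carbon C5 bears two hydrogens and stands between two nitrogens, N4 and N2. N4 bears one hydrogen and the vinyl group, which is attached through C1. C1 bears one hydrogen and has a double bond to a terminal methylene carbon. N2 has a double bond to a second terminal methylene carbon, which makes it an imine nitrogen.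

What do the atoms become? C5 and N4 end up in `[CH2:5]=[NH:4]`, methanimine, where C5-N4 rises to a double bond. The other product is `C=[CH:1][N:2]=C`. Its new bond is C1-N2, and N2 now bears the vinyl group in place of C5. C1 is thus attached to the imine nitrogen N2.

Which atoms take part at the top of the path? At the saddle point the reacting atoms C1, N2, C5 and N4 form a ring of four atoms.

Counted from the minimum at the reactant end of the path: electronic energies, gas phase, geometries from B3LYP-D3(BJ)/def2-SVP throughout. This step's barrier reads 70.9 kcal/mol at B3LYP-D3(BJ)/def2-SVP and 70.8 kcal/mol at ωB97M-V/def2-TZVP, a move by -0.1 kcal/mol. Over 162 steps of the class, computed alike, that change has a median of +0.1 kcal/mol; its middle eight tenths run from -2.4 kcal/mol to +4.5 kcal/mol: this step lies inside that span. The class's median move is small, +0.1 kcal/mol, so it is the allowance that counts; the barrier at ωB97M-V/def2-TZVP of a next step computed alike is estimated by its barrier at B3LYP-D3(BJ)/def2-SVP with the class's median added, give or take 4.4 kcal/mol: it held in eight of ten or more of these steps. With nothing added this step's barrier at B3LYP-D3(BJ)/def2-SVP lies 0.1 kcal/mol from the one at ωB97M-V/def2-TZVP; the class's median brings it to 71.0 kcal/mol, which is 0.2 kcal/mol off: within the allowance; for this one step adding the median widens the miss. This step is one of the 162 steps counted.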